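One bond has to be made and one has to be broken in `C[C:1](=[O:7])[N:9](C)[SiH2:6]c1ccc([N+](=O)[O-])cc1>>C/[C:1]([O:7][SiH2:6]c1ccc([N+](=O)[O-])cc1)=[N:9]\C`: Si6-O7 forms and Si6-N9 breaks. Read the two sides slowly and you see what else the drawing asks for. N9-C1 rises to a double bond, and C1-O7 drops to a single bond. What stays put? Silicon keeps its two hydrogens and its nitrophenyl ring, C1 keeps its methyl group, and N9 keeps its own methyl group. So the silyl group travels from N9 to O7.

The step drawn here, read from left to right, is a 1,3-shift of a silyl group from nitrogen to oxygen.

Now put the open questions on the board. How high is the saddle point between these two minima? Does that height stay one number when you change the kind of energy you count it in? And where does the step end, once the silyl group has arrived at O7?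

You need a convention to talk about heights at all. Throughout, the level is ωB97M-V/def2-TZVP//B3LYP-D3(BJ)/def2-SVP in the gas phase, the energies are given in electronic energy and a barrier is counted from the reactant at its lowest located minimum, unless something else is named. So how high is the saddle point? The calculation gives an 11.3 kcal/mol barrier above the reactant at its lowest located minimum, in electronic energy at ωB97M-V/def2-TZVP//B3LYP-D3(BJ)/def2-SVP in the gas phase.

Keep the same saddle point in view, and change only the kind of energy. What does zero-point energy make of it? Your answer is a 10.6 kcal/mol barrier above the reactant at its lowest located minimum, in electronic energy with zero-point energy at ωB97M-V/def2-TZVP//B3LYP-D3(BJ)/def2-SVP in the gas phase. Next in line is enthalpy, with a 10.3 kcal/mol barrier above the reactant at its lowest located minimum, in enthalpy at ωB97M-V/def2-TZVP//B3LYP-D3(BJ)/def2-SVP in the gas phase. Then comes free energy, where the harmonic treatment yields a 10.5 kcal/mol barrier above the reactant at its lowest located minimum, in free energy (harmonic, 1 atm) at ωB97M-V/def2-TZVP//B3LYP-D3(BJ)/def2-SVP in the gas phase. What about the low modes? Handled after Grimme, they give a 10.7 kcal/mol barrier above the reactant at its lowest located minimum, in free energy (low modes after Grimme, 1 atm) at ωB97M-V/def2-TZVP//B3LYP-D3(BJ)/def2-SVP in the gas phase.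

One choice is still open: the standard state. The standard state of a free energy for dissolved species is the fixed reference concentration at which every species is counted, in place of a fixed reference pressure. What does that choice do for this step? With the harmonic treatment you have a 10.5 kcal/mol barrier above the reactant at its lowest located minimum, in free energy (harmonic, 1 M) at ωB97M-V/def2-TZVP//B3LYP-D3(BJ)/def2-SVP in the gas phase. With the low modes after Grimme, the saddle point shows a 10.7 kcal/mol barrier above the reactant at its lowest located minimum, in free energy (low modes after Grimme, 1 M) at ωB97M-V/def2-TZVP//B3LYP-D3(BJ)/def2-SVP in the gas phase.

Now leave the saddle point and walk on to the product, where O7 carries the silyl group and N9 is doubly bound to C1. Where has the step taken you?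

The path has a reaction energy of 5.6 kcal/mol between the minima at the two ends of the path, in electronic energy at B3LYP-D3(BJ)/def2-SVP in the gas phase. The step ends with a reaction energy of 4.0 kcal/mol between the minima at the two ends of the path, in electronic energy at ωB97M-V/def2-TZVP//B3LYP-D3(BJ)/def2-SVP in the gas phase.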